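`Br[C:4]#[N+:2][O-:1].O=C1CCC[CH:3]=[C:8]1F`

Both reactions start from `[O-:1][N+:2]#[C:4]Br`, and in both this molecule meets a six-membered ring ketone. The ring holds a carbon-carbon double bond between C3 and C8, and C8 is bonded to the ketone carbon. Two bonds form in the step, C4-C8 and O1-C3. C8-C3 drops to a single bond, and C4-N2 drops to a double bond. The reacting atoms form a ring of five atoms.

What differs is one group on C8. The fluoro member, `O=C1CCC[CH:3]=[C:8]1F`, carries a fluorine atom there, and the methyl member, `C[C:8]1=[CH:3]CCCC1=O`, carries a methyl group. C8 gains a bond in this step, and the group therefore sits directly on a reacting atom. Does this one change alter the barrier? Does it alter the new bond at C8, or the new bond at the neighbouring C3? Does it alter the place where the step ends?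

The barrier comes first. Energies are given in electronic energy at ωB97M-V/def2-TZVP//B3LYP-D3(BJ)/def2-SVP in the gas phase, unless something else is named, and a barrier is counted from the separated molecules. With the group on C8 exchanged, going from the methyl member to the fluoro member raises the barrier in electronic energy above the separated molecules at ωB97M-V/def2-TZVP//B3LYP-D3(BJ)/def2-SVP in the gas phase by 1.1 kcal/mol, from 8.7 kcal/mol to 9.8 kcal/mol.

Now the transition states, beginning at the atom that carries the group. How long is the new bond there? In the optimised structures, C4-C8 at the transition state of the fluoro member, 2.26 Å, is shorter than that bond at the transition state of the methyl member, 2.30 Å.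

C3 is the neighbour of C8 and carries only a hydrogen atom in both members. What does the calculation show for the new bond at this atom? It has an O1-C3 distance of 2.25 Å at the transition state of the fluoro member and an O1-C3 distance of 2.28 Å at the transition state of the methyl member.

How far have the bonds come, and how evenly do they change? Here the bond orders are of Wiberg's kind, in the IAO basis, at B3LYP-D3(BJ)/def2-SVP. On this measure, the two members are about the same in the mean share of their change in bond order that the two forming bonds have made and the synchronicity, all at the transition state.

And where on the path do the two saddle points stand? The transition state is early in both members.

Where does the step end? Each product holds the new ring of five atoms fused to the six-membered ring, with the group still on C8, at the ring junction. For the two products, the reaction energy in electronic energy between the separate, relaxed molecules of the two sides at ωB97M-V/def2-TZVP//B3LYP-D3(BJ)/def2-SVP in the gas phase for the methyl member, -53.4 kcal/mol, is lower than that for the fluoro member, -52.3 kcal/mol.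

One pair of barriers remains: the barrier in electronic energy above the separated molecules at B3LYP-D3(BJ)/def2-SVP in the gas phase for the methyl member, 3.9 kcal/mol, is lower than that for the fluoro member, 5.5 kcal/mol.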